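Four bonds change in `C[C@:4]1(CC#N)[CH:7]=[CH:5][O:3]1>>C/[C:4](CC#N)=[CH:7]\[CH:5]=[O:3]`: O3-C4 breaks, O3-C5 rises to a double bond, C7-C4 rises to a double bond, and C5-C7 drops to a single bond. O3 and C4 part company, and the other three atom pairs stay bonded. The reactant is a ring of four atoms with one oxygen atom in it. Its saturated carbon carries a methyl group and a cyanomethyl group. That carbon is C4, a stereocentre in the reactant and a doubly bonded carbon in the product, and it keeps both groups. The product is an open chain that ends in an aldehyde group. The step drawn here, read from left to right, is a four-electron ring opening of a 2H-oxete.

How high is the saddle point between these two structures? Is that height one number, or does it depend on the kind of energy quoted? And from which structure does the count start? What follows is electronic energy at ωB97M-V/def2-TZVP on geometries from B3LYP-D3(BJ)/def2-SVP in the gas phase wherever nothing else is named, with each barrier counted from the reactant at its lowest located minimum. The first figure for the climb is a barrier in electronic energy above the reactant at its lowest located minimum at ωB97M-V/def2-TZVP//B3LYP-D3(BJ)/def2-SVP in the gas phase that comes to 31.0 kcal/mol. This count leaves the vibrations of the molecule aside. Each further kind of energy brings them in, at the reactant and at the saddle point alike, and the barrier is quoted anew each time.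

The zero-point term brings a barrier in electronic energy with zero-point energy above the reactant at its lowest located minimum at ωB97M-V/def2-TZVP//B3LYP-D3(BJ)/def2-SVP in the gas phase that comes to 29.2 kcal/mol. Enthalpy comes next, as a barrier in enthalpy above the reactant at its lowest located minimum at ωB97M-V/def2-TZVP//B3LYP-D3(BJ)/def2-SVP in the gas phase that comes to 29.3 kcal/mol. Free energy, with every vibration treated harmonically, comes out as a barrier in free energy (harmonic, 1 atm) above the reactant at its lowest located minimum at ωB97M-V/def2-TZVP//B3LYP-D3(BJ)/def2-SVP in the gas phase that comes to 28.9 kcal/mol. In the treatment of low modes after Grimme, the entropy of each vibration lies between that of a harmonic oscillator and that of a free rotor, closer to the rotor the softer the vibration, while zero-point energy and enthalpy stay harmonic. Applied to the saddle point and the reactant, that treatment gives a barrier in free energy (low modes after Grimme, 1 atm) above the reactant at its lowest located minimum at ωB97M-V/def2-TZVP//B3LYP-D3(BJ)/def2-SVP in the gas phase that comes to 29.0 kcal/mol. The remaining variation concerns the standard state. For the harmonic treatment, the change of standard state gives a barrier in free energy (harmonic, 1 M) above the reactant at its lowest located minimum at ωB97M-V/def2-TZVP//B3LYP-D3(BJ)/def2-SVP in the gas phase that comes to 28.9 kcal/mol. For the treatment after Grimme, it gives a barrier in free energy (low modes after Grimme, 1 M) above the reactant at its lowest located minimum at ωB97M-V/def2-TZVP//B3LYP-D3(BJ)/def2-SVP in the gas phase that comes to 29.0 kcal/mol. The same correction can also be stated as a shift of its own: going from electronic energy to free energy (low modes after Grimme, 1 M) at B3LYP-D3(BJ)/def2-SVP in the gas phase lowers the barrier, counted from the reactant at its lowest located minimum, by 2.0 kcal/mol.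

One molecule enters this step, so there are no separated partners and no complex between them. A second starting point remains, the structure in which the path itself ends on the reactant side. Counting from there yields a barrier in electronic energy above the minimum at the reactant end of the path at ωB97M-V/def2-TZVP//B3LYP-D3(BJ)/def2-SVP in the gas phase that comes to 31.0 kcal/mol.

Where does the step end in energy? The step shows a reaction energy in electronic energy between the minima at the two ends of the path at ωB97M-V/def2-TZVP//B3LYP-D3(BJ)/def2-SVP in the gas phase that comes to -20.2 kcal/mol. It also shows a reaction energy in electronic energy between the minima at the two ends of the path at B3LYP-D3(BJ)/def2-SVP in the gas phase that comes to -25.7 kcal/mol.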